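`C[C:8](=[CH2:6])[C:9](C=O)=[N+:5]=[N-:4]`

Formyl group on the diazo carbon C9, methyl group on its neighbour C8, methylene end C6 at the far side of the alkene: `C[C:8](=[CH2:6])[C:9](C=O)=[N+:5]=[N-:4]>>C[C:8]1=[C:9](C=O)[N:5]=[N:4][CH2:6]1`. The step drawn here, read from left to right, is a 1,5-electrocyclisation of a vinyldiazo compound to a 3H-pyrazole. The reactant is a diazo compound whose terminal nitrogen N4 carries the formal negative charge, while N5, bonded to C9, carries the formal positive charge. C8 is joined to C6 by a double bond and to C9 by a single bond. The new bond is C6-N4, between the methylene end and the terminal nitrogen, and it closes a five-membered ring of C6, C8, C9, N5 and N4. C6-C8 and C9-N5 drop to single bonds and C8-C9 rises to a double bond. In the product neither nitrogen carries a formal charge, and C6 is a ring methylene bonded to N4. Gas phase, electronic energies, barriers from the reactant at its lowest located minimum; the geometries come from B3LYP-D3(BJ)/def2-SVP. This step's barrier reads 26.6 kcal/mol at B3LYP/def2-SVP and 26.2 kcal/mol at B3LYP-D3(BJ)/def2-SVP, a move by -0.4 kcal/mol. The median move among 99 steps of its class computed alike is -0.3 kcal/mol; eight of ten moves range from -0.7 kcal/mol to 0.0 kcal/mol: this step lies inside that span. The class's median move, -0.3 kcal/mol, is slight, and the allowance is what counts; take the barrier at B3LYP/def2-SVP of a next step computed alike and add the median of its class; the barrier at B3LYP-D3(BJ)/def2-SVP should lie within 0.4 kcal/mol of that: among the steps counted the allowance covered eight of ten or more. With nothing added this step's barriers at B3LYP/def2-SVP and at B3LYP-D3(BJ)/def2-SVP lie 0.4 kcal/mol apart; after the median is added the sum, 26.3 kcal/mol, stands 0.1 kcal/mol away, within the allowance. This step belongs to the 99 steps counted.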